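Which bonds have to be made and broken in `C[C:9]1=[C:8](c2cccnc2)[CH2:6][C:7](=[O:3])[CH2:1]1>>C[C:9]([C:8](c1cccnc1)=[CH2:6])=[CH2:1].[C-:7]#[O+:3]`, and what barrier belongs to this step?

C6-C7 and C1-C7 have to break; C6-C8 and C9-C1 each rise to a double bond, C7-O3 rises to a triple bond, and C8-C9 drops to a single bond.

The step drawn here, read from left to right, is a cheletropic loss of carbon monoxide from a cyclic ketone to a diene.

The reactant is one molecule with a five-membered carbon ring, made up of C1, C7, C6, C8 and C9 in that sequence. C7 is the carbonyl carbon, double-bonded to O3 and flanked by the two ring methylene carbons, C1 and C6. The ring double bond joins C8 and C9, which are bonded to C6 and C1 respectively. Substituents stand on these two alkene carbons alone. C9 carries a methyl group, and C8 carries a pyridine ring, bound through its meta carbon, with the ring nitrogen outside the set of reacting atoms. C7 bears nothing beyond O3 and its two ring bonds. No hydrogen changes its place in this step, and no new single bond forms between carbon atoms.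

The products are two molecules. Carbon monoxide holds C7 and O3, drawn with a negative formal charge on carbon and a positive one on oxygen. The diene is an open chain: C1 and C6 are now terminal methylene ends, and C8-C9 links the two new double bonds, with the methyl group on C9 and the pyridine ring on C8.

Electronic energies in the gas phase, barriers from the reactant at its lowest located minimum; both levels on geometries from B3LYP-D3(BJ)/def2-SVP.

This step's barrier reads 55.8 kcal/mol at M06-2X/def2-TZVP and 57.8 kcal/mol at ωB97M-V/def2-TZVP, a move by +2.0 kcal/mol.

Among the 378 steps of its class computed alike the median move is +2.4 kcal/mol; between +2.0 kcal/mol and +2.7 kcal/mol lie eight of ten: this step lies at the lower edge of that span.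

Add the class's median to a barrier at M06-2X/def2-TZVP: in eight of ten or more of these steps the sum lay within 0.4 kcal/mol of the barrier at ωB97M-V/def2-TZVP; on a next step of the class allow for as much.

For this step the sum is 58.2 kcal/mol and the barrier at ωB97M-V/def2-TZVP 57.8 kcal/mol: 0.4 kcal/mol apart, within the allowance.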